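Take the reaction as drawn: `[H]/[N:6]=[CH:1]/C=C.C=[N:8][C:4](=C)C>>C=C[CH:1]([N:8]=C)[NH:6][C:4](=C)C`. A class means here the same pattern of bonds that form, break or change their order, between the same elements; its members are steps of two public data sets, computed anew. What sits at the reacting atoms? C1 carries one hydrogen and a vinyl group, and a double bond joins it to N6. N6 carries one hydrogen and has no other substituent. This molecule is an imine, with the vinyl group on its carbon end and hydrogen on its nitrogen. And the partner? N8 has two neighbours: a methylene carbon, joined to it by a double bond, and C4, joined to it by a single bond. C4 carries a methyl group and, by a double bond, a methylene end, and no hydrogen stands on C4 itself. This partner is an imine too, with its nitrogen attached to that substituted alkene carbon. Neither molecule carries a formal charge, and neither contains a ring as drawn.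

Which bonds must change? Four of them do, all in the same step. N8-C1 forms, joining the nitrogen of the partner to the carbon of the vinyl-bearing imine. C4-N6 forms, joining the nitrogen of that imine to the alkene carbon of the partner. C4-N8 breaks. C1-N6 drops to a single bond. What shape do the reacting atoms take at the saddle point? C1, N6, C4 and N8 form a ring of four atoms there. And what is new in the product? C1 now bears N6 and N8 through single bonds, along with its hydrogen and vinyl group. N6 now bears C4 and its hydrogen, N8 keeps its methylene double bond, and C4 keeps its methyl group and methylene end.

Barriers from the separated molecules, in electronic energy, in the gas phase, on geometries optimised at B3LYP-D3(BJ)/def2-SVP. The barrier of this step: 56.2 kcal/mol at M06-2X/def2-TZVP; 56.2 kcal/mol at ωB97M-V/def2-TZVP; the move, 0.0 kcal/mol. Of its class 106 steps are computed alike: for them that move has a median of -0.8 kcal/mol, and eight of ten lie between -1.7 kcal/mol and 0.0 kcal/mol: this step lies at the upper edge of that span. In eight of ten or more of these steps the class's median, added to the barrier at M06-2X/def2-TZVP, gave the barrier at ωB97M-V/def2-TZVP to within 0.9 kcal/mol: on a next step of the class computed alike allow for that much. For this step too the sum came within the allowance: 55.4 kcal/mol, 0.8 kcal/mol from its barrier at ωB97M-V/def2-TZVP; with nothing added the two barriers lie 0.0 kcal/mol apart; this step is one of the 106 steps counted.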